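I write the drawings down before I do anything else: `[H]/N=[C:6](/C)[O:9][CH2:2][C:11](=C)C>>[O:9]=[CH2:2].[H]/N=[C:6](\C)[C:11](=C)C`, and then `CC(N)(C[CH:3](C)C)[C:4](=O)[CH3:5]>>CC1(N)C[C:3](C)(C)[C:4]1=O.[CH4:5]`.

How close do the barriers of the imidate that gives off formaldehyde and the amino ketone that gives off methane lie to each other, at the electronic end of the series and at the free-energy end?

I take the first reaction. Its reactant is `[H]/N=[C:6](/C)[O:9][CH2:2][C:11](=C)C`. I read it from the left. There is a carbon-nitrogen double bond with a hydrogen on the nitrogen. The carbon of that double bond is C6. It bears a methyl group and an oxygen, O9. This is an imidate. O9 runs on to a methylene carbon, C2. C2 is joined to C11. C11 carries a methyl group and a terminal methylene through a carbon-carbon double bond. The chain on oxygen is a methallyl group.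

Now the changes. C6-O9 breaks. C2-C11 breaks. C6-C11 forms. C2-O9 rises to a double bond. I check that against the products. C2 keeps its two hydrogens and stays on O9, and that unit is formaldehyde, `[O:9]=[CH2:2]`. C11 is now attached to C6, and the imine is `[H]/N=[C:6](\C)[C:11](=C)C`. C6 carries its methyl group and an isopropenyl group built around C11. A carbonyl group stands at the end that was absent at the start. A carbon-nitrogen double bond now sits right beside a carbon-carbon double bond. Every hydrogen stays on its atom. C6, O9, C2 and C11 are the reacting atoms, and at the transition state they form a ring of four atoms.

I turn to the second reaction. Its reactant is `CC(N)(C[CH:3](C)C)[C:4](=O)[CH3:5]`. This is a ketone. The carbonyl carbon is C4. On one side it carries a methyl group, C5. On its other side stands the amino carbon, which bears a methyl group, an amino group and a methylene. The methylene leads to C3. C3 bears two methyl groups and one hydrogen, H3. The chain on the amino carbon is an isobutyl group.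

Again the changes. C3-H3 breaks. C5-C4 breaks. C3-C4 forms. C5-H3 forms. H3 has gone from C3 to C5, and C5 with H3 is methane, `[CH4:5]`. The other product is `CC1(N)C[C:3](C)(C)[C:4]1=O`. Its ring holds four carbon atoms: C4, the amino carbon, the methylene and C3. I have a cyclobutanone. The carbonyl oxygen stays on C4. The amino group stays where it was. C3, H3, C5 and C4 are the reacting atoms, and at the transition state they also form a ring of four atoms.

Now both drawings at once. Each has a carbon-carbon bond that breaks and a carbon-carbon bond that forms. Each sets free a product with a single carbon atom. They part on what the new carbon-carbon bond does. In the first reaction it joins two open chains of atoms, and no ring appears. In the second reaction it closes a ring. They part on oxygen as well. The first reaction has an oxygen among its reacting atoms and makes a new carbonyl group. The second reaction carries its carbonyl group through on the same carbon. Nitrogen stands outside the reacting atoms in each. Hydrogens sit on methyl groups, methylene groups and nitrogen in the first reaction. In the second reaction they sit on methyl groups, the methylene, nitrogen and the carbon at the end of the chain.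

Reading both drawings at once, I note that one or more of the bonds that form or break in the second reaction end at a hydrogen atom, in the first reaction none does; both start from one molecule and end as more than one; the two are paired because their electronic barriers lie within 5.0 kcal/mol, their heavy atoms within three, they share no molecule and are not of one class.

Each barrier is counted from the minimum at the reactant end of the path; all stand at ωB97M-V/def2-TZVP on geometries from B3LYP-D3(BJ)/def2-SVP in the gas phase. Zero-point and thermal terms come from a frequency calculation at B3LYP-D3(BJ)/def2-SVP, at 298.15 K.

From electronic energy to free energy, the first reaction's barrier in kcal/mol reads 98.4 (electronic energy), 94.5 (zero-point energy added), 94.5 (enthalpy), 95.8 (free energy, harmonic, 1 atm), 95.0 (free energy, low modes after Grimme, 1 M).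

From electronic energy to free energy, the second reaction's barrier in kcal/mol reads 99.3 (electronic energy), 94.4 (zero-point energy added), 94.4 (enthalpy), 95.0 (free energy, harmonic, 1 atm), 94.7 (free energy, low modes after Grimme, 1 M).

From 1 atm to 1 M neither free-energy barrier moves: in each reaction one species becomes one saddle point. What is left of the last step once the standard state is set aside, -0.8 in the first reaction and -0.3 kcal/mol in the second, is the low modes' treatment after Grimme.

The two barriers lie within 1.0 kcal/mol of each other at both ends of the series, in electronic energy and in free energy (low modes after Grimme, 1 M). Step by step, the first reaction's barrier less the second's changes by +1.0 with zero-point energy, by 0.0 on the way to enthalpy, by +0.7 on the way to free energy and by -0.5 kcal/mol in the last step: together +1.2 kcal/mol, from -0.9 kcal/mol in electronic energy to +0.3 kcal/mol in free energy (low modes after Grimme, 1 M); a plus raises the first reaction's barrier against the second's. Of the four steps zero-point energy moves the gap most; among pairs of this kind (a hydrogen at the changing bonds in one reaction alone; both from one molecule to more than one) chosen as this one is, computed alike, in which one step leads at all, it is that step in 81 of every 100. Zero-point energy shifts the second reaction's barrier by -4.9 and the first reaction's by -3.9 kcal/mol; the lower of the two steps is the second reaction's.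

C3-H3 breaks at the end of the side chain, on the carbon that carries the two methyl groups.

As drawn, the first reaction starts with eleven bonds to hydrogen, the second with seventeen. Above 2,500 cm-1 the first reaction has eleven modes in the reactant and eleven at the saddle point, the second seventeen and sixteen; in both the first count equals the number of bonds to hydrogen atoms; in the second reaction one bond to hydrogen breaks, C3-H3, and one such mode is missing at the saddle point; in the first reaction none breaks and none is missing. The first reaction's zero-point step has -0.1 from the modes above 2,500 cm-1 and -3.8 kcal/mol from all other modes together, the second's -4.2 and -0.7 kcal/mol: the part of the modes above 2,500 cm-1 is the lower in the second reaction. The zero-point step is the lower where a hydrogen is among the atoms whose bonds form or break, as in 82 of 100 pairs of this kind; here every pair of the kind is counted, whichever step leads, and only the two zero-point steps are compared. The modes above 2,500 cm-1 are the stretches of the bonds to hydrogen; in the second reaction the hydrogen whose bond breaks has no such stretch at the saddle point, and that stretch's zero-point energy comes off the barrier; the modes above 2,500 cm-1 put 4.1 kcal/mol between the two zero-point steps, and all other modes together close 3.1 kcal/mol of that gap again.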